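`C[c:5]1[n:6][n:2][cH:11][n:10][n:7]1.[CH:9]#[CH:4]>>C[C@@:5]12[N:6]=[N:2][C@@H:11]([N:10]=[N:7]1)[CH:4]=[CH:9]2`

`C[c:5]1[n:6][n:2][cH:11][n:10][n:7]1.C[Si](C)(C)C[C:4]#[CH:9]>>C[Si](C)(C)C[C:4]1=[CH:9][C@@:5]2(C)[N:6]=[N:2][C@@H:11]1[N:10]=[N:7]2`

As drawn, from left to right, either reaction is a Diels-Alder reaction of an azine with an alkyne.

A single group separates the two structures: at C4 of the alkyne, the hydrogen member carries a hydrogen and the (trimethylsilyl)methyl member a (trimethylsilyl)methyl group, joined to C4 through its methylene carbon. C9, the other alkyne carbon, bears a hydrogen in both reactions. The azine is the same molecule in both: a six-membered ring of four nitrogen atoms and two carbon atoms. Its atoms run round the ring as C5, N6, N2, C11, N10, N7; C5 bears a methyl group and C11 a hydrogen. Two bonds form in each reaction, C5-C9 and C11-C4, and no bond breaks as drawn. The varied group thus sits directly on an atom that gains a bond, C4. C9-C4 drops to a double bond. N7-N10 and N6-N2 rise to double bonds, while C5-N7, C5-N6, N10-C11 and N2-C11 each drop to a single bond. Each product is a bicycle with bridgeheads C5 and C11, linked by three two-atom bridges: N6-N2, N7-N10 and C9-C4.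

At 1.0 kcal/mol or less a gap counts as too close to call; the two barriers have the same kind of zero: the separated molecules; all barriers here come from one level, B3LYP-D3(BJ)/def2-SVP, in the gas phase; each structure is optimised at B3LYP-D3(BJ)/def2-SVP, and the harmonic frequencies are computed on it at the same level; the zero-point-corrected energy is the electronic energy plus the zero-point energy of the harmonic vibrations. For the hydrogen member the barrier in electronic energy is 14.2 kcal/mol, for the (trimethylsilyl)methyl member it is 11.4 kcal/mol; the (trimethylsilyl)methyl member's is the lower by 2.8 kcal/mol. In the zero-point-corrected energy the barrier is 15.6 kcal/mol for the hydrogen member and 13.0 kcal/mol for the (trimethylsilyl)methyl member: the two lie 2.6 kcal/mol apart, and the (trimethylsilyl)methyl member has the lower barrier. Going from electronic energy to the zero-point-corrected energy, the barrier of the hydrogen member moves by +1.4 kcal/mol, that of the (trimethylsilyl)methyl member by +1.6 kcal/mol; the gap, the (trimethylsilyl)methyl member's barrier less the hydrogen member's, goes from -2.8 kcal/mol to -2.6 kcal/mol: a move of 0.2 kcal/mol. Over 100 counted pairs, made of 84 reactions of this class, a barrier's move has a median size of 1.2 kcal/mol, a gap's move one of 0.2 kcal/mol, and eight of ten gaps move by no more than 0.3 kcal/mol; 46 of the pairs have a gap that is called in electronic energy: in the zero-point-corrected energy the order is kept in 46 of these, turned round in none and too close to call in none; the class's count takes in this pair too. If a further pair of this class is in question, the estimate of the gap in the zero-point-corrected energy is the gap in electronic energy, to within 0.3 kcal/mol in eight cases of ten; against a gap's 0.2 kcal/mol, a barrier's own median move is 1.2 kcal/mol: twice as much or more; none of these numbers says how accurate the harmonic treatment is. Worked on this pair: a move of 0.2 kcal/mol, within the allowance of 0.3 kcal/mol; the order of the two holds, with the (trimethylsilyl)methyl member the lower in electronic energy as in the zero-point-corrected energy.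

How often such an estimate holds was counted on some computed cases of the class; for further cases it may hold less often.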